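The ring of atoms in which the bonds change comes out of `CC(C)/[CH:7]=[S+:5]/[O-:1].Brc1ccc([CH:6]=[CH2:2])cc1>>CC(C)[C@@H:7]1[S:5][O:1][CH2:2][C@@H:6]1c1ccc(Br)cc1`: at the saddle point, O1, S5, C7, C6 and C2 make a ring of five atoms, endo. As drawn, from left to right, this step is a 1,3-dipolar cycloaddition of a sulfine (a thiocarbonyl oxide) to an alkene.

Start on the left with `CC(C)/[CH:7]=[S+:5]/[O-:1]`. Its reacting atoms form an open chain of three, C7, S5 and O1. C7 is double-bonded to S5, and S5 is single-bonded to O1. As drawn, S5 carries the formal plus charge and O1 the formal minus charge. C7 bears one hydrogen and an isopropyl group, joined through the central carbon of that group. S5 has no substituent beyond C7 and O1, and O1 is the terminal atom of the chain.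

Now the other partner, `[CH2:2]=[CH:6]c1ccc(Br)cc1`. Its reacting atoms are the two alkene carbons, C6 and C2, joined by a double bond. C6 bears one hydrogen and a phenyl ring, and that ring has a bromine para to C6. C2 is a plain methylene end with two hydrogens and no other group.

Between these two molecules, the drawing asks for two new bonds. C7-C6 forms, which joins the isopropyl-bearing carbon to the aryl-bearing carbon. O1-C2 forms, which joins the oxygen end of the chain to the methylene end of the alkene. No bond breaks outright. C7-S5 drops to a single bond, and C6-C2 drops to a single bond. S5-O1 is drawn single on both sides, while the formal charges on S5 and O1 are gone in the product.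

That product is `CC(C)[C@@H:7]1[S:5][O:1][CH2:2][C@@H:6]1c1ccc(Br)cc1`. Walking around its ring gives S5, O1, C2, C6, C7 and back to S5, so sulfur and oxygen stay bonded to each other inside the ring. C7 sits between S5 and C6 and keeps its isopropyl group. C6 sits between C7 and C2 and keeps its bromophenyl group, which puts the two substituents on neighbouring ring carbons. C2 is now a ring methylene bonded to O1. C7 and C6 are both drawn as stereocentres, each with one hydrogen.

How far a bond has come means the share that it has made of its change in Wiberg bond order between the path's two ends; energies are electronic, at B3LYP-D3(BJ)/def2-SVP, in the gas phase, counted from the complex of the two partners. 16.3 kcal/mol up to the saddle point, -28.7 kcal/mol from end to end of the path. The saddle point in numbers: C7-C6 2.32 Å (bond order 0.33) and O1-C2 1.99 Å (bond order 0.42). On the mean the two forming bonds have come 39% of their way at the saddle point; the 299 steps of its class computed alike show a median of 37%, eight of ten between 33% and 39%: this step lies at the upper edge of that span, within a point of its end. Cut in two at their median reaction energy, -30.6 kcal/mol, these steps part so: the more downhill half has its saddle points at a median of 36%, the other half at 38%: in this class the bonds have come less far at the saddle points of the more downhill steps; this step is of the less downhill half. Beside two other classes computed alike, from the most downhill on, each with its median reaction energy and the median of how far the bonds have come at its saddle points: a 1,3-dipolar cycloaddition of a nitrile ylide to an alkyne, 46 steps: -91.5 kcal/mol, 16%; this step's class, 299 steps: -30.6 kcal/mol, 37%; a [1,5]-sigmatropic hydrogen shift, 508 steps: -3.4 kcal/mol, 49%. On a next step of this step's class allow for 4 points to either side of the class's median: eight of ten or more of its steps lie within that; less far the more downhill that next step is. Oxidised sulfur needs a larger basis than def2-SVP. On the same geometries the more reliable ωB97M-V/def2-TZVP gives this step a barrier of 24.3 kcal/mol and a reaction energy of -23.0 kcal/mol. At ωB97M-V/def2-TZVP the median reaction energy for this step's class would be about -27 kcal/mol in place of -30.6 kcal/mol.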